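Let us put the step on the board: `CC(C)N1CC(=O)N=C1N/C(=N\C(=O)OC(C)(C)C)N[c:8]1ccc(Cl)[c:6](Cl)[cH:4]1.[CH3:5]>>CC(C)N1CC(=O)N=C1N/C(=N\C(=O)OC(C)(C)C)N[C:8]1C=CC(Cl)=[C:6](Cl)[C@H:4]1[CH3:5]`. We begin with the neighbours of C4, a ring carbon that carries one hydrogen. On one side sits C8, which bears the nitrogen linking the ring to the long side chain. On the other side sits C6, which bears a chlorine. C5 is the carbon of the methyl radical.

Read left to right, the step is an addition of a small carbon radical to a carbon of a six-membered aromatic ring.

One bond forms, C4-C5, and no bond breaks as drawn. In the product C4 bears both its hydrogen and the methyl group, while C8-C4 and C6-C4 each drop to a single bond.

The forecaster expected a moderately exothermic step with a fairly early transition state. It reasoned that the nitrogen on C8 and the chlorine on C6 should each ease the barrier slightly. The forecaster thought that attack between two substituents should carry only a small penalty. It also expected the large substrate to attract the incoming radical, which should ease the barrier further. The forecaster concluded that the barrier should sit slightly below that of an unsubstituted benzene ring, and that the forming C4-C5 bond should stay long at the transition state.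

Now we take the lengths, one picture at a time. In the reactant the two ring bonds at C4 show a C8-C4 distance of 1.39 Å at the reactant end of the path and a C6-C4 distance of 1.39 Å at the reactant end of the path.

The transition state has a C4-C5 distance of 2.21 Å at the transition state. The forecast of 2.29 Å for C4-C5 came out 0.08 Å too long. The ring bonds in this structure show a C8-C4 distance of 1.41 Å at the transition state and a C6-C4 distance of 1.41 Å at the transition state. On the product side we read a C4-C5 distance of 1.54 Å at the product end of the path, then a C8-C4 distance of 1.50 Å at the product end of the path and a C6-C4 distance of 1.50 Å at the product end of the path.

How high is the climb? Gas-phase electronic energy is meant, and barriers count from the separated molecules, save where noted. Geometries and energies were computed with OrbMol v2, a neural network potential. Methyl addition at C4 faces a 4.9 kcal/mol barrier. The blind forecast of 7.5 kcal/mol for the barrier came out 2.6 kcal/mol too high. For the whole step we write down a reaction energy that comes to -21.7 kcal/mol between the separate, relaxed molecules of the two sides. Only one starting conformer was followed. The potential learned to reproduce ωB97M-V/def2-TZVPD energies and forces. The numbers include one correction fitted to DFT on like steps: the energy of the separated reactants was raised by four tenths of a kcal/mol.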